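As drawn, `C[N:1](C[CH:5]1C[O:2]1)[CH:7]=O>>C[N:1]1C[CH:5]1C[O:2][CH:7]=O` has a methyl group, the formyl carbon C7 and a methylene group on the amide nitrogen N1, and that methylene links N1 to the epoxide carbon C5.

A class here gathers steps in which the same bonds change; in this step a carbon-nitrogen bond forms, a carbon-oxygen bond forms, a carbon-nitrogen bond breaks and a carbon-oxygen bond breaks; its fellow members are steps that start from one molecule, from two public data sets, recomputed here. Membership goes by the changing bonds and by which of them share an atom, not by what else the molecule bears; the largest member has 9 non-hydrogen atoms.

The reactant is a tertiary formamide whose side chain ends in an epoxide. The three-membered ring of that epoxide holds C5, O2 and one unlabelled methylene carbon. C5 also bears a hydrogen and the chain methylene, and C7 bears a hydrogen and a doubly bonded oxygen. C5-O2 breaks, which opens the epoxide, and N1-C7 breaks, which parts the formyl group from the nitrogen. C5-N1 forms and C7-O2 forms. At the saddle point the reacting atoms N1, C5, O2 and C7 form a ring of four atoms. The product is an aziridine with a formate ester on its side chain. Its new three-membered ring holds N1, C5 and the methylene that linked N1 to C5. N1 now bears the methyl group and two ring carbons. C5 now bears N1, and its outer methylene is bonded to O2. C7, the formate carbon, now bears O2 in place of N1.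

The two barriers told here count from the minimum at the reactant end of the path; in this class one molecule passes through the saddle point; all at B3LYP-D3(BJ)/def2-SVP in the gas phase, the geometries and harmonic frequencies too. The zero-point energy is the vibrational energy left at absolute zero; the saddle point's share less the starting point's is added to the electronic barrier. The electronic barrier of this step, 67.9 kcal/mol, becomes 65.8 kcal/mol with zero-point energy: the correction amounts to -2.1 kcal/mol. 104 of this class's steps give a median correction of -4.0 kcal/mol; their middle four fifths span -4.6 kcal/mol to -2.8 kcal/mol; the step told here lies over that range. To estimate a further step of this class, take 4.0 kcal/mol off its electronic barrier and expect to be within 1.2 kcal/mol, as for at least four in five counted steps. Checked on this step itself: 63.9 kcal/mol from the rule, 65.8 kcal/mol from the calculation, a distance of 1.9 kcal/mol, outside the margin.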